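Notes on a sulfide and a peroxy acid, one step.

Start with the sulfur partner, `C[S:8]C(F)(F)F`: S8 carries a methyl group and a trifluoromethyl group, two bonds to carbon and no formal charge. The other partner is `N#Cc1ccc([C:3](=[O:6])[O:5][OH:7])cc1`. Its reacting end is the peroxy acid group on C3. C3 has a double bond to O6 and a single bond to O5, O5 is bonded to O7, and O7 carries H7. The remaining bond of C3 goes to a benzene ring, and a cyano group stands para to that carbon on the ring.

The whole step as drawn: `C[S:8]C(F)(F)F.N#Cc1ccc([C:3](=[O:6])[O:5][OH:7])cc1>>C[S@:8](C(F)(F)F)=[O:7].N#Cc1ccc([C:3]([OH:6])=[O:5])cc1`

Now go through it atom by atom. In the peroxy acid, O7 has two neighbours, O5 and H7. In the sulfur product, `C[S@@:8](=[O:7])C(F)(F)F`, O7 is bonded to S8 alone, and S8 is drawn as a stereocentre with one definite handedness. That settles three things: S8-O7 forms, O7-O5 breaks, and O7-H7 breaks. H7 ends up on a different oxygen of the same partner, the one drawn as the carbonyl oxygen, and H7-O6 forms. Then look at the acid that remains, `N#Cc1ccc([C:3](=[O:5])[OH:6])cc1`. It looks like the same kind of group on C3, but the two oxygens have traded roles: O5 is now the carbonyl oxygen and O6 the hydroxyl oxygen. Note to self, easy to mix up: O5-C3 rises to a double bond and C3-O6 drops to a single bond. The bond count is two forming, two breaking and two changing order. All six changes belong to one step, with a single saddle point between the complex of the two partners and the products. The oxygen and the hydrogen leaving O7 go to different places, one to the sulfur and one back to the carbonyl end.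

Each number in a solvent rests on single points at the gas-phase geometries, in electronic energy at B3LYP-D3(BJ)/def2-SVP, and is set against the gas phase; the barrier is counted from the complex of the two partners; up to 0.5 kcal/mol counts as about the same.

In the calculation, this oxygen transfer has a barrier of 18.0 kcal/mol in the gas phase.

For acetonitrile, the conductor-like model lowers the barrier by 4.6 kcal/mol; SMD lowers it by 2.5 kcal/mol.

For toluene, the conductor-like model lowers the barrier by 2.5 kcal/mol; SMD lowers it by 1.1 kcal/mol.

Of the two solvents in the conductor-like model, acetonitrile gives the lower barrier, by 2.1 kcal/mol.

By charge is meant the IAO charge.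

The named atoms as drawn are S8, O7, O5, O6, C3 and H7, that is the sulfur, the three oxygens of the peroxy acid group, its carbonyl carbon and its hydrogen; at them S8-O7 forms, H7-O6 forms, O7-H7 breaks, O7-O5 breaks, O5-C3 rises to a double bond and C3-O6 drops to a single bond.

At the transition state the named atoms bear 0.73 e more charge, signs aside, than at the reactant end of the path.

Of every 100 steps computed alike whose named atoms bear over 0.10 e more charge, signs aside, at the transition state, acetonitrile in the conductor-like model lowers the barrier in 62, leaves it about the same in 21 and raises it in 17: this step is one of the 62 with the lower barrier; in SMD acetonitrile lowers this step's barrier.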